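At the reactant end of the path nothing is joined yet, so I start by drawing what I have. One partner is nitrous oxide, `[N-:6]=[N+:5]=[O:1]`, a chain of three atoms, N6, N5 and O1, with the formal plus charge on N5 and the formal minus charge on N6. The other partner is the alkene `COC(=O)O[CH:7]=[C:9](C)C`. Its double bond runs between C7 and C9. C7 carries one hydrogen and the oxygen of a methyl carbonate group, and C9 carries two methyl groups.

Drawn out, the step is `[N-:6]=[N+:5]=[O:1].COC(=O)O[CH:7]=[C:9](C)C>>COC(=O)O[C@H:7]1[N:6]=[N:5][O:1][C:9]1(C)C`. The step drawn here, read from left to right, is a 1,3-dipolar cycloaddition of nitrous oxide to an alkene.

Reading the product off the drawing, I find a ring of five atoms: C7, N6, N5, O1 and C9. Two bonds form, O1-C9 and N6-C7. The oxygen end of the nitrous oxide goes onto the carbon with the two methyl groups, and the nitrogen end goes onto the carbon with the carbonate group. C9-C7 drops to a single bond, and O1-N5 drops to a single bond as well. N6-N5 is drawn as a double bond on both sides of the arrow. The methyl carbonate group and the two methyl groups on C9 are drawn unchanged on both sides.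

To put numbers on this step I need two conventions. Unless something else is named, an energy here is an electronic energy at B3LYP-D3(BJ)/def2-SVP in the gas phase and a barrier is counted from the complex of the two partners. By bond order is meant the Wiberg bond order in the IAO basis, by charge the IAO charge.

The atoms to watch are O1 and C9 on one side, N6 and C7 on the other. The point at 5% of the stretch of the path in which the bonds change has an electronic energy at B3LYP-D3(BJ)/def2-SVP in the gas phase of 18.1 kcal/mol above the complex of the two partners, with 2.43 Å for O1-C9 (bond order 0.05), 2.39 Å for N6-C7 (0.07).

Where does the transition state lie? 42% of the stretch of the path in which the bonds change lies before the transition state. Is that an early transition state or a late one? Early or late is judged here by the bond orders: on average the two forming bonds have come 39% of their way at the transition state (early under 40%, late over 60%), which makes it early; the place on the way, in per cent of the stretch, is a second measure. Along the path the bonds change in one stage.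

How high is the barrier that a chemist has to pay for? The calculation finds a barrier of 29.7 kcal/mol at B3LYP-D3(BJ)/def2-SVP in the gas phase, in electronic energy, above the complex of the two partners. Beside it stands a barrier of 33.7 kcal/mol at ωB97M-V/def2-TZVP//B3LYP-D3(BJ)/def2-SVP in the gas phase, in electronic energy, above the complex of the two partners.

Now to O1, C9, N6 and C7 again, beyond the transition state. The point at 95% of the stretch of the path in which the bonds change has an electronic energy at B3LYP-D3(BJ)/def2-SVP in the gas phase of 3.6 kcal/mol above the complex of the two partners, with 1.62 Å for O1-C9 (bond order 0.78), 1.53 Å for N6-C7 (0.93). The path goes on beyond the point at 95% of that stretch: the energy there is still 6.1 kcal/mol above the minimum at the product end of the path. For the step as drawn the calculation gives a reaction energy of -2.5 kcal/mol at B3LYP-D3(BJ)/def2-SVP in the gas phase, in electronic energy, between the minima at the two ends of the path.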